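`O=c1o[cH:8][cH:5][cH:7][c:9]1Cl.CS[C:2]#[C:3]C>>CS[C:2]1=[C:3](C)[C@H:8]2OC(=O)[C@:9]1(Cl)[CH:7]=[CH:5]2`

`O=c1o[cH:8][cH:5][cH:7][c:9]1F.CS[C:2]#[C:3]C>>CS[C:2]1=[C:3](C)[C@@H:8]2OC(=O)[C@@:9]1(F)[CH:7]=[CH:5]2`

One class holds both reactions shown: taken from left to right as drawn, either one is a Diels-Alder reaction of a 2-pyrone with an alkyne.

The chloro member and the fluoro member have the same alkyne on the left-hand side: C2 and C3 are joined by a triple bond, C2 bears a methylthio group and C3 a methyl group. Beside it stands a pyrone ring of six atoms: the ring oxygen, the carbonyl carbon, C9, C7, C5 and C8, with the ring oxygen bound to C8 and the carbonyl carbon bound to C9. The ring is drawn with double bonds at C9-C7 and C5-C8. The right-hand side of each reaction is one bicyclic lactone with C8 and C9 as bridgeheads. Two bonds form, C9-C2 and C8-C3, and no link between two atoms is lost. C9-C7 drops to a single bond, C5-C8 drops to a single bond, and C7-C5 rises to a double bond. C2-C3 is drawn as a double bond on the right-hand side. The one changed group is the halogen: chlorine in the chloro member, fluorine in the fluoro member. On both sides of each reaction it sits on C9, directly on an atom whose bonds change, and C9 is the atom that takes up the new bond to C2.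

Lower means further towards the negative; at 1.0 kcal/mol or less apart, two reaction energies are too close to call; right-hand side less left-hand side, taken between the separate, relaxed molecules of the two sides: that is either member's reaction energy; at neither level is a structure relaxed again: reactants and products stand as optimised at B3LYP-D3(BJ)/def2-SVP; the reaction energies compared are electronic ones, for the gas phase.

The reaction energies at B3LYP/def2-SVP are -23.2 kcal/mol (the chloro member) and -27.5 kcal/mol (the fluoro member); the difference comes to 4.3 kcal/mol, and the lower value belongs to the fluoro member.

For the reaction energy at B3LYP-D3(BJ)/def2-SVP the calculation returns -35.4 kcal/mol for the chloro member and -38.2 kcal/mol for the fluoro member: the fluoro member is lower in reaction energy by 2.8 kcal/mol.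

The fluoro member's reaction energy less the chloro member's equals the energy of an exchange on paper, in which the fluoro member's reaction runs forwards and the chloro member's backwards.

The chloro member's reaction energy shifts by -12.2 kcal/mol between B3LYP/def2-SVP and B3LYP-D3(BJ)/def2-SVP; the fluoro member's shifts by -10.7 kcal/mol; the difference was -4.3 kcal/mol and becomes -2.8 kcal/mol: a change of 1.5 kcal/mol.

From 315 reactions of this class 533 pairs were formed and counted: this change of level shifts a reaction energy by 8.9 kcal/mol and the difference within a pair by 1.1 kcal/mol, median sizes; in eight pairs out of ten the difference changes by at most 2.3 kcal/mol; 419 pairs can be ranked at B3LYP/def2-SVP, and at B3LYP-D3(BJ)/def2-SVP the ranking is unchanged in 364, reversed in 4 and lost, as too close, in 51; this pair is part of that count.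

On a further pair from this class, the difference at B3LYP-D3(BJ)/def2-SVP can be put equal to the one at B3LYP/def2-SVP, a rule that is off by 2.3 kcal/mol or less eight times out of ten; in 364 of the 419 ranked pairs the lower member stays the same; one reaction energy alone shifts by 8.9 kcal/mol in the median, at least double the 1.1 kcal/mol of a difference; the 2.3 kcal/mol reflects how the differences scatter, not how accurate either level is.

This pair: a change of 1.5 kcal/mol in the difference, within the 2.3 kcal/mol that covers eight pairs in ten; the ranking is the same both times: the fluoro member lies lower at B3LYP/def2-SVP and at B3LYP-D3(BJ)/def2-SVP.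

How often such an estimate holds was counted on some computed cases of the class; for further cases it may hold less often.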